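Which bonds have to be made and broken in `C/[N+:9]([CH2-:5])=[CH:7]\[C:2](C)=O.CC[C:4]#[CH:8]>>CC[C:4]1=[CH:8][CH2:5][N:9](C)[C@H:7]1[C:2](C)=O`?

The step drawn here, read from left to right, is a 1,3-dipolar cycloaddition of an azomethine ylide to an alkyne.

Let us count them patiently. Two bonds have to be made, C7-C4 and C5-C8, and the drawing breaks none outright. Now take the molecules in turn. The azomethine ylide `[CH2-:5]/[N+:9](C)=[CH:7]/[C:2](C)=O` has a nitrogen, N9, with a formal plus charge and a methyl group. N9 is singly bonded to C5, a methylene end with a formal minus charge, and doubly bonded to C7. C7 carries one hydrogen and an acetyl group, joined through its carbonyl carbon C2. The alkyne `[CH:8]#[C:4]CC` is a terminal one: C8 carries a hydrogen, C4 carries an ethyl group, and C4-C8 is a triple bond. In the product `CC[C:4]1=[CH:8][CH2:5][N:9](C)[C@H:7]1[C:2](C)=O`, C4-C8 is a double bond inside a five-membered ring of C4, C8, C5, N9 and C7. N9 is neutral there, with three single bonds, and C5 is an uncharged methylene group. C7 is a stereocentre, bonded to hydrogen, C2, N9 and C4.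

The zero of every barrier is the separated molecules; all barriers rest on electronic energies from B3LYP-D3(BJ)/def2-SVP; the geometries are those optimised in the gas phase, and a solvent model enters by single-point energies on them. In the gas phase this step's barrier is 2.1 kcal/mol; in a conductor-like polarizable continuum model of acetonitrile it is 4.9 kcal/mol: the change of medium shifts the barrier by +2.8 kcal/mol. With 142 steps of this class counted, the same change of medium shifts the barrier by +2.6 kcal/mol in the median, and by +1.8 kcal/mol to +3.2 kcal/mol in eight of ten; this step, itself counted, lies within that span. Should a further step of the class come up, the barrier in the gas phase plus 2.6 kcal/mol serves as the estimate of the one in the conductor-like model of acetonitrile, the margin being 0.8 kcal/mol, the span's greatest distance from the median; the margin is as wide as the shift scatters in the class and says nothing of a model's accuracy. Carried out on this step, the rule gives 2.1 kcal/mol plus 2.6 kcal/mol, that is 4.7 kcal/mol, beside 4.9 kcal/mol computed in the conductor-like model of acetonitrile; the gap, 0.2 kcal/mol, lies inside the margin; with nothing added the gap would be 2.8 kcal/mol.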